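What changes in this substituted cyclobutene, bond by bond, and what barrier does the calculation give for the step?

Start from the groups as the drawing has them: `COC(OC)[C@@:1]1(C)[CH:7]=[CH:2][CH2:4]1>>COC(OC)/[C:1](C)=[CH:7]\[CH:2]=[CH2:4]`. The step drawn here, read from left to right, is an electrocyclic ring opening of a cyclobutene.

Both substituents of the ring stand on C1, a quaternary ring carbon. It bears a methyl group and a dimethoxymethyl group, whose central carbon carries two methoxy groups and one hydrogen. With its four different partners, C1 is a stereocentre, and the drawing gives it a defined configuration. On one side of C1 lies C7, which bears one hydrogen and is doubly bonded to C2, which also bears one hydrogen. On the other side of C1 lies C4, a methylene carbon with two hydrogens, and C4 closes the ring through its bond to C2. The ring has four carbons, in the sequence C1, C7, C2, C4, and the double bond C7-C2 lies across the ring from the single bond C1-C4.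

One bond breaks in this step: C1-C4. C1-C7 rises to a double bond, C2-C4 rises to a double bond, and C7-C2 drops to a single bond.

The product, `[CH2:4]=[CH:2]/[CH:7]=[C:1](/C)C(OC)OC`, is an open-chain conjugated diene. C1 now bears the methyl group, the dimethoxymethyl group and its double bond to C7, and C4 is a terminal methylene end on its double bond to C2. As drawn, the dimethoxymethyl group stands on the same side of C1-C7 as C2, and the methyl group stands on the opposite side.

Counted from the reactant at its lowest located minimum: electronic energies, gas phase, geometries from B3LYP-D3(BJ)/def2-SVP throughout. 32.9 kcal/mol at B3LYP-D3(BJ)/def2-SVP, 35.9 kcal/mol at ωB97M-V/def2-TZVP: this step's barrier moves by +3.0 kcal/mol between the two. For that change the class's median is +3.4 kcal/mol over 208 steps computed alike; eight of ten lie between +1.7 kcal/mol and +4.7 kcal/mol; this step lies inside that span. For a next step of this class computed alike: add the class's median to the barrier at B3LYP-D3(BJ)/def2-SVP and allow for 1.7 kcal/mol: so near the sum came to the barrier at ωB97M-V/def2-TZVP in eight of ten or more of these steps. Tried on this step: 36.3 kcal/mol expected, 35.9 kcal/mol found at ωB97M-V/def2-TZVP: off by 0.4 kcal/mol, inside the allowance.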